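`[BH3-:9][NH3+:5].FC(F)[C:6](c1ccc(Br)cc1)=[O:8]>>[BH2:9][NH2:5].FC(F)[C@@H:6](c1ccc(Br)cc1)[OH:8]`

`[BH3-:9][NH3+:5].FC(F)[C:6](c1ccccc1Cl)=[O:8]>>[BH2:9][NH2:5].FC(F)[C@H:6](c1ccccc1Cl)[OH:8]`

The pair shown is made of two reactions of a single class: from left to right as drawn, a transfer of two hydrogens from an amine borane to a carbonyl group each time.

Same in both the 4-bromophenyl member and the 2-chlorophenyl member: the left-hand side holds the amine borane, with three hydrogens on B9 and three on N5, a formal minus on boron and a formal plus on nitrogen, beside a ketone whose carbonyl carbon C6 carries a difluoromethyl group and a halogen-bearing phenyl ring. The right-hand side holds two neutral molecules: a compound of B9 and N5 with two hydrogens on each, and a secondary alcohol whose hydroxyl oxygen O8 sits on C6. Two bonds form, H5-O8 and H9-C6. Two break, H5-N5 and B9-H9. C6-O8 drops to a single bond. The formal charges on B9 and N5 are gone on the right-hand side. The one group that differs between the members is the ring on C6. The 4-bromophenyl member has bromine on the ring carbon opposite the one bonded to C6; the 2-chlorophenyl member has chlorine on the ring carbon next to the one bonded to C6. On both sides of each reaction the ring sits directly on C6, an atom whose bonds change, and its halogen stands further off.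

Only the level changes; the reaction energies stay electronic and in the gas phase; lower means more negative or less positive, and a lower member is named only where the two differ by more than 1.0 kcal/mol; either member's reaction energy is a difference between the separate, relaxed molecules of the two sides: right-hand side less left-hand side; the structures of reactants and products were optimised once, at B3LYP-D3(BJ)/def2-SVP, and both levels use them.

The 4-bromophenyl member has a reaction energy of -22.4 kcal/mol at B3LYP-D3(BJ)/def2-SVP, the 2-chlorophenyl member one of -27.6 kcal/mol: a difference of 5.2 kcal/mol, and the 2-chlorophenyl member lies lower.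

At B3LYP-D3(BJ)/def2-TZVP, -22.9 kcal/mol is computed as the reaction energy of the 4-bromophenyl member, -27.9 kcal/mol as that of the 2-chlorophenyl member: a difference of 5.0 kcal/mol, and the 2-chlorophenyl member lies lower.

The 2-chlorophenyl member's reaction energy less the 4-bromophenyl member's equals the energy of an exchange on paper, in which the 2-chlorophenyl member's reaction runs forwards and the 4-bromophenyl member's backwards.

Putting B3LYP-D3(BJ)/def2-TZVP in place of B3LYP-D3(BJ)/def2-SVP shifts the 4-bromophenyl member's reaction energy by -0.5 kcal/mol and the 2-chlorophenyl member's by -0.3 kcal/mol; the difference reads -5.2 kcal/mol at B3LYP-D3(BJ)/def2-SVP and -5.0 kcal/mol at B3LYP-D3(BJ)/def2-TZVP and so changes by 0.2 kcal/mol.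

For 271 pairs from 249 reactions of the class, the median shift of a reaction energy is 0.5 kcal/mol in size, the median change of a difference 0.4 kcal/mol; eight in ten differences change by 1.0 kcal/mol or less; a lower member is named at B3LYP-D3(BJ)/def2-SVP in 198 pairs; at B3LYP-D3(BJ)/def2-TZVP that member stays lower in 187, gives way in none, and the call is too close in 11; this pair is part of that count.

Given a further pair from this class, no correction is applied: the difference at B3LYP-D3(BJ)/def2-SVP is taken over at B3LYP-D3(BJ)/def2-TZVP, and eight times out of ten that misses by 1.0 kcal/mol or less; the ranking is kept in 187 of 198 ranked pairs; the 0.4 kcal/mol of a difference compares with 0.5 kcal/mol for a reaction energy on its own: larger, though not double; the counts compare one setting with the other and give no verdict on either level.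

This pair: a change of 0.2 kcal/mol in the difference, within the 1.0 kcal/mol that covers eight pairs in ten; the 2-chlorophenyl member stays the lower member, at B3LYP-D3(BJ)/def2-SVP and at B3LYP-D3(BJ)/def2-TZVP.

How often such an estimate holds was counted on some computed cases of the class; for further cases it may hold less often.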